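A: Start with the bonds. In `C#[C:6][C:4](=O)[CH2:1][CH:3](CO)[NH2:8]` three bonds break: N8-H8, C3-C1 and C4-C6. One new bond, C6-H8, forms. That accounts for all three fragments.

B: Name them, atom by atom.

A: C3 keeps N8 and the hydroxymethyl group and leaves as the imine `[H]/[N:8]=[CH:3]/CO`. C1 and C4, with the carbonyl oxygen, leave as the ketene `O=[C:4]=[CH2:1]`. C6 carries its terminal alkyne carbon away and picks up H8, giving `C#[CH:6]`.

B: And the bonds that stay?

A: C3-N8 rises to a double bond, and C1-C4 rises to a double bond as well. Both are drawn single in the reactant and double in the products.

B: Walk me round the reacting atoms.

A: H8, N8, C3, C1, C4, C6, and back to H8. At the saddle point these reacting atoms form a ring of six atoms.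

B: One molecule turns into three, with three bonds broken and one made. How high is the barrier, and how much does that number move when the level changes? What are the conventions?

A: For everything that comes now, the level is B3LYP-D3(BJ)/def2-SVP in the gas phase and the energies are given in electronic energy, unless something else is named; a barrier is counted from the minimum at the reactant end of the path. The saddle point and the minima on both sides of it were optimised there, and every other level is a single point on those geometries.

B: Then the geometry's own level to begin with.

A: The calculation gives a barrier of 77.5 kcal/mol in electronic energy above the minimum at the reactant end of the path at B3LYP-D3(BJ)/def2-SVP in the gas phase. For the products set against the reactant it gives a reaction energy in electronic energy between the minima at the two ends of the path at B3LYP-D3(BJ)/def2-SVP in the gas phase that comes to 43.1 kcal/mol.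

B: Take away the dispersion correction and keep the rest. What remains?

A: The calculation then gives a barrier of 78.5 kcal/mol in electronic energy above the minimum at the reactant end of the path at B3LYP/def2-SVP//B3LYP-D3(BJ)/def2-SVP in the gas phase. As for the correction itself, at B3LYP-D3(BJ)/def2-SVP, in electronic energy, the D3(BJ) dispersion term moves the barrier, counted from the minimum at the reactant end of the path, by 0.9 kcal/mol, which counts as about the same. The same single points yield a reaction energy in electronic energy between the minima at the two ends of the path at B3LYP/def2-SVP//B3LYP-D3(BJ)/def2-SVP in the gas phase that comes to 39.2 kcal/mol.

B: Now the two levels with the triple-zeta basis set, one by one.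

A: The next single points give a barrier of 84.3 kcal/mol in electronic energy above the minimum at the reactant end of the path at M06-2X/def2-TZVP//B3LYP-D3(BJ)/def2-SVP in the gas phase. In terms of the shift, set against B3LYP-D3(BJ)/def2-SVP, M06-2X/def2-TZVP//B3LYP-D3(BJ)/def2-SVP raises the barrier, counted from the minimum at the reactant end of the path, by 6.8 kcal/mol, both in electronic energy in the gas phase. The two ends of the path are separated by a reaction energy in electronic energy between the minima at the two ends of the path at M06-2X/def2-TZVP//B3LYP-D3(BJ)/def2-SVP in the gas phase that comes to 41.5 kcal/mol.

B: And the remaining level?

A: There the calculation gives a barrier of 85.2 kcal/mol in electronic energy above the minimum at the reactant end of the path at ωB97M-V/def2-TZVP//B3LYP-D3(BJ)/def2-SVP in the gas phase, and for the two ends of the path a reaction energy in electronic energy between the minima at the two ends of the path at ωB97M-V/def2-TZVP//B3LYP-D3(BJ)/def2-SVP in the gas phase that comes to 40.8 kcal/mol.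

B: What is its shift for the barrier?

A: For this saddle point, set against B3LYP-D3(BJ)/def2-SVP, ωB97M-V/def2-TZVP//B3LYP-D3(BJ)/def2-SVP raises the barrier, counted from the minimum at the reactant end of the path, by 7.6 kcal/mol, both in electronic energy in the gas phase.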